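The forecaster could see the two drawn structures, the list of bonds that change, and the level and medium of the calculation to come. It could not see any energy, any distance or any bond order. The starting material is `C[NH:5][CH2:7][CH:2]=[C:6]=[O:1]`, a chain in which the methylamino nitrogen N5 is bonded to the methylene carbon C7, C7 to C2, and C2 to the ketene carbon C6, which carries O1. The product is `C[NH:5][C:6](=[O:1])[CH:2]=[CH2:7]`, in which N5 sits on C6 and the carbon chain ends in a terminal alkene. Read off the drawings, N5-C6 forms and C7-N5 breaks. C2-C6 drops to a single bond, and C7-C2 rises to a double bond. The reacting atoms N5, C7, C2 and C6 close a ring of four atoms at the transition state.

From these structures the forecaster reasoned toward a barrier by weighing two influences against each other. It thought that the ketene carbon would accept the nitrogen lone pair without much penalty, and that the methyl group on nitrogen would make this lone pair somewhat more available. Against this, the forecaster judged that cleaving a full single bond at the methylene carbon inside a four-centre arrangement would be costly. It expected shifts of this type to have high barriers as a class, and it expected the electrophilic ketene carbon to bring this one below the worst of them. On geometry, the forecaster expected both partial bonds to nitrogen to be long. It guessed that the forming bond would be the somewhat shorter one, since it thought that attack on the ketene carbon would run a little ahead of cleavage. On the position of the transition state, the forecaster argued that the stability of the product amide would push the saddle point toward the reactant side, but that the four-centre constraint would oblige both bonds to be partly made and partly broken. Its guess was therefore a central transition state.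

The calculation begins with the shape of the path: the path has a single stage. The saddle point carries a single imaginary frequency of 647i cm-1. The geometry comes next, starting with the new bond to the ketene carbon. The optimised structure has an N5-C6 distance of 1.55 Å at the transition state, to be set beside an N5-C6 distance of 1.37 Å at the product end of the path. The blind forecast of 1.95 Å for N5-C6 at the transition state came out 0.40 Å too long. The bond being given up starts from a C7-N5 distance of 1.45 Å at the reactant end of the path, and the saddle point shows a C7-N5 distance of 1.94 Å at the transition state. For this second distance, the forecast of 2.05 Å for C7-N5 came out 0.11 Å too long, which counts as a hit. In the motion along the imaginary mode, C7-N5 makes up 93% of the stretching of the two forming and breaking bonds in the imaginary mode.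

The energy requires a convention: barriers are counted from the minimum at the reactant end of the path; unless something else is named they are given in electronic energy, in the gas phase, at ωB97M-V/def2-TZVP//B3LYP-D3(BJ)/def2-SVP. Between its two ends the step has a reaction energy in electronic energy between the minima at the two ends of the path at ωB97M-V/def2-TZVP//B3LYP-D3(BJ)/def2-SVP in the gas phase that comes to -22.5 kcal/mol. The climb to the four-membered saddle point is a barrier in electronic energy above the minimum at the reactant end of the path at ωB97M-V/def2-TZVP//B3LYP-D3(BJ)/def2-SVP in the gas phase that comes to 38.1 kcal/mol. As to that height, the blind forecast of 38.0 kcal/mol for the barrier in electronic energy above the minimum at the reactant end of the path at ωB97M-V/def2-TZVP//B3LYP-D3(BJ)/def2-SVP in the gas phase came out 0.1 kcal/mol too low, which counts as a hit.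

What remains is where the saddle point lies along the change in bonding, and this needs a definition: by bond order is meant the Wiberg bond order in the IAO basis, by charge the IAO charge, at B3LYP-D3(BJ)/def2-SVP. In the computed structure N5-C6 has made 69% of its change in bond order at the transition state, and C7-N5 has made 46% of its change in bond order. The carbon chain between them has a C2-C6 bond order of 1.32 and a C7-C2 bond order of 1.33. The averaged measure is a statement of its own: on average the two forming and breaking bonds stand at 57% of their change in bond order. The calculation also assigns a synchronicity of 0.80 at the transition state. On the question of position, the blind forecast that the transition state would be central holds: the transition state is central.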